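Bonds to make and break in `CC[C:9](=[O:4])/[C:8](c1cccnc1)=[C:1](/C)[O:5][SiH3:3]>>CC/[C:9]([O:4][SiH3:3])=[C:8](\c1cccnc1)[C:1](C)=[O:5]`: O4-Si3 forms, O5-Si3 breaks. As drawn, from left to right, this step is a 1,5-shift of a silyl group between the two oxygens of a silyl enol ether of a 1,3-dicarbonyl compound.

Start with the reactant, `CC[C:9](=[O:4])/[C:8](=[C:1](/C)[O:5][SiH3:3])c1cccnc1`. Silicon sits on O5 here, and Si3 carries three hydrogens besides that oxygen. Reading along the reacting atoms gives the chain O4, C9, C8, C1, O5. C1 is the enol ether carbon: it bears a methyl group and O5, and has its double bond to C8. C8 bears the pyridine ring, attached through a ring carbon one atom away from the ring nitrogen. No bond of that ring is among the bonds that change. C9 is a ketone carbon: it bears an ethyl group and is double-bonded to O4, and O4 has no other partner in the reactant. Note for later: the two ends of the chain differ as drawn, ethyl at C9 and methyl at C1, so reactant and product are distinct isomers.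

Besides the silicon's change of oxygen, four bonds along the chain change order. C9-C8 rises to a double bond. C1-O5 rises to a double bond. O4-C9 drops to a single bond. C8-C1 drops to a single bond.

The product is `CC/[C:9]([O:4][SiH3:3])=[C:8](/[C:1](C)=[O:5])c1cccnc1`. New in it are the silyl group on O4 and the double bond between C9 and C8, which makes C9 the enol ether carbon and C1 the ketone carbon.

Both barriers are electronic energies in the gas phase, counted from the reactant at its lowest located minimum, on geometries from B3LYP-D3(BJ)/def2-SVP. From B3LYP-D3(BJ)/def2-SVP to ωB97M-V/def2-TZVP this step's barrier goes from 4.8 kcal/mol to 4.9 kcal/mol: by +0.1 kcal/mol. Over 49 steps of the class, computed alike, that change has a median of +0.1 kcal/mol; its middle eight tenths run from -0.5 kcal/mol to +0.5 kcal/mol: this step lies inside that span. Between B3LYP-D3(BJ)/def2-SVP and ωB97M-V/def2-TZVP the class's median move is small, +0.1 kcal/mol: on a next step of this class computed alike it is the allowance that counts: 0.6 kcal/mol around the barrier at B3LYP-D3(BJ)/def2-SVP with the median added, as in eight of ten or more of these steps. Held against this step: the sum, 4.9 kcal/mol, lies 0.0 kcal/mol from the barrier at ωB97M-V/def2-TZVP, 4.9 kcal/mol: inside the allowance.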